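Look at the step: `[Pd+:3](<-[OH:4][B-:2](O)(O)[c:5]1ccc(cc1)F)([c:1]1c(-c2ccccc2)scc1N1S(=O)(=O)NC(C1)=O)<-[P:6](C1CCCCC1)(C1CCCCC1)C1CCCCC1>>[Pd:3]([c:1]1c(-c2ccccc2)scc1N1CC(=O)NS1(=O)=O)(<-[P:6](C1CCCCC1)(C1CCCCC1)C1CCCCC1)([c:5]1ccc(F)cc1)<-[OH:4][B:2](O)O`. Begin at the fluorine and walk across the benzene ring to C5, then on to B2, which carries two hydroxyl groups and O4. O4 hands both its electrons to Pd3, and there you stand at the metal, which also holds P6 and C1 of a thiophene ring. That ring carries a phenyl group and a five-membered ring of sulfur, two nitrogens and two carbons. What happens here? The step is a transmetalation from boron to palladium. C5 leaves B2 for Pd3. At the start C5 is bound to B2 and already reaches the fourth site on Pd3. P6 belongs to tricyclohexylphosphine. The neural network potential OrbMol v2 produced the energies and coordinates.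

A forecaster saw only this drawing. The forecaster read the start as a pair of opposite charges, a cationic metal held to a tetrahedral boronate through O4, with the aryl group already leaning in, and judged that much of the reorganization had been paid for. The electron-rich boron-carbon bond seemed weak enough for the electrophilic metal to pull on readily, and the fluorine seemed to take little from it. Against that, the forecaster weighed the strongly donating phosphine, the arrival of the aryl group opposite that donor and the four-membered ring of Pd3, O4, B2 and C5, and settled on a low barrier. The saddle point was pictured as early to central, with C5 bridging both centers, its bond to B2 moderately stretched and its bond to Pd3 still longer than its final value. The end looked clearly downhill, with the charges cancelled, a strong metal-aryl bond formed and a neutral boric acid left weakly held through O4, even at the price of the strong oxygen-to-metal bond.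

What did the calculation find? Pd3-C5 comes to 2.17 Å at the saddle point, against 2.41 Å at the start and 2.03 Å at the end. The forecast of 2.28 Å for the forming bond at the transition state lay 0.11 Å too long. C5-B2 runs from 1.64 Å at the start to 1.99 Å at the transition state. The guess of 1.83 Å for the breaking bond at the saddle point was 0.16 Å too short. The potential stands in for ωB97M-V in def2-TZVPD. At the start B2-O4 is 1.55 Å, at the saddle point 1.47 Å, at the end 1.39 Å. The sum of the three oxygen-boron-oxygen angles at B2 goes from 328° at the start to 341° in the transition structure and to 360° at the end. Pd3-P6 moves from 2.30 Å at the start to 2.35 Å at the transition state and to 2.42 Å at the end. Around Pd3, C5 faces P6 and O4 faces C1 at the saddle point. At the saddle point the angle P6-Pd3-C5 is 167°, at the end 167°. What does the climb cost you? Values are gas-phase electronic energy, measured from the starting form. The path crosses a barrier of 10.7 kcal/mol. The path was traced from a single initial conformer. The forecast of 10.0 kcal/mol for the barrier turned out 0.7 kcal/mol too low. The second minimum sits 3.8 kcal/mol below the first. That second minimum asks 14.5 kcal/mol for the reverse step. The guess of -15.0 kcal/mol for end minus start was 11.2 kcal/mol too low. This is a single step of the cycle, from a complex taken as formed.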